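Question: for the step `O[CH2:7]O.C[C:2](O)=[O:1]>>C[C:2](O)([OH:1])[CH:7](O)O`, which bonds change, what does the calculation give for its barrier, and what margin belongs on a further step of the same class?

The ring of atoms in which the bonds change has four members at the saddle point: C7, H7, O1 and C2. In this step a carbon-carbon bond forms, a hydrogen-oxygen bond forms, a carbon-hydrogen bond breaks and a carbon-oxygen double bond becomes a single bond; the steps of its class, steps that start from two molecules, taken from a public data set and computed anew, all share this pattern of bonds between the same elements. The class takes in which changing bonds share an atom and leaves out all else in a structure; in size the members go up to 10 non-hydrogen atoms.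

One molecule, `O[CH2:7]O`, is methanediol: its one carbon, C7, bears two hydroxyl groups, the hydrogen H7 and a second hydrogen. The other, `C[C:2](=[O:1])O`, is acetic acid: its carboxyl carbon, C2, bears a methyl group, a hydroxyl group and the carbonyl oxygen O1. Both molecules are neutral as drawn. C7-H7 breaks and H7-O1 forms, which hands H7 from a carbon to an oxygen. C7-C2 forms between the two carbons, and C2-O1 drops to a single bond. The product, `C[C:2](O)([OH:1])[CH:7](O)O`, is new in its C7-C2 bond, which joins the two molecules into a chain of three carbons; C2 now bears the methyl group, C7 and two hydroxyl groups, one of them O1 with the former H7, and C7 bears two hydroxyl groups, C2 and one hydrogen.

In this class two molecules meet at the saddle point; its barriers here are measured from the separated molecules, at B3LYP-D3(BJ)/def2-SVP, on that level's own geometries and harmonic frequencies, each gas ideal at 1 atm, 298.15 K. To reach a free energy of activation the electronic barrier is corrected for zero-point energy, for thermal enthalpy and, through minus the temperature times its change, for entropy. In electronic energy the barrier is 79.2 kcal/mol, in free energy 87.4 kcal/mol: this step's correction comes to +8.2 kcal/mol. By itself the entropy term is +11.4 kcal/mol: two molecules that moved freely are one unit at the saddle point, and that motion is now vibration. Four in five of 86 counted steps of the class show a correction from +7.4 kcal/mol to +10.7 kcal/mol, median +9.3 kcal/mol; this step's correction lies inside that range. With 9.3 kcal/mol added, the electronic barrier met the barrier in free energy within 1.9 kcal/mol in at least four of five counted steps; the same serves for a further step of the class. The rule's answer for this step is 88.5 kcal/mol, the calculated barrier 87.4 kcal/mol; they part by 1.1 kcal/mol: inside the margin.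

How often such an estimate holds was counted on some computed cases of the class; for further cases it may hold less often.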